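Question: for the addition of `[cH:2]1[cH:4][cH:7]o[cH:3]1` to `[CH2:9]=[C:5](C)S(C)(=O)=O`, how far does the computed barrier depend on the level at which the energy is taken?

Two new bonds are needed: C7-C9 forms and C3-C5 forms. These join the two ring carbons next to the oxygen of `o1[cH:7][cH:4][cH:2][cH:3]1` to the two alkene carbons of `CS(=O)(=O)[C:5](C)=[CH2:9]`. C5 carries the methyl group and the methylsulfonyl group, and C9 is the methylene end. In the same step C7-C4 drops to a single bond, C2-C3 drops to a single bond and C9-C5 drops to a single bond, while C4-C2 rises to a double bond. The result is the oxygen-bridged bicycle `CS(=O)(=O)[C@@:5]1(C)[C@H:3]2O[C@H:7]([CH:4]=[CH:2]2)[CH2:9]1`. At the saddle point the reacting atoms form a ring of six atoms, and the approach located is the exo one.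

Every structure along this step was optimised once, and each further level is a single point on those structures. What does a change of level do to the height of this saddle point? And what does it do to the energy of reaction?

A convention comes before any energy: the level is B3LYP-D3(BJ)/def2-SVP in the gas phase and the energies are given in electronic energy, unless something else is named; a barrier is counted from the separated molecules.

The shifts are taken level by level. Set against B3LYP-D3(BJ)/def2-SVP, M06-2X/6-31G(d)//B3LYP-D3(BJ)/def2-SVP moves the barrier, counted from the separated molecules, by 0.5 kcal/mol, which counts as about the same, both in electronic energy in the gas phase. With the other basis set on that functional, set against B3LYP-D3(BJ)/def2-SVP, M06-2X/6-311+G(d,p)//B3LYP-D3(BJ)/def2-SVP raises the barrier, counted from the separated molecules, by 2.5 kcal/mol, both in electronic energy in the gas phase. Set against B3LYP-D3(BJ)/def2-SVP, PBE0-D3(BJ)/def2-TZVP//B3LYP-D3(BJ)/def2-SVP moves the barrier, counted from the separated molecules, by 0.9 kcal/mol, which counts as about the same, both in electronic energy in the gas phase. Set against B3LYP-D3(BJ)/def2-SVP, ωB97X-D/def2-TZVP//B3LYP-D3(BJ)/def2-SVP raises the barrier, counted from the separated molecules, by 7.8 kcal/mol, both in electronic energy in the gas phase. Set against B3LYP-D3(BJ)/def2-SVP, ωB97M-V/def2-TZVP//B3LYP-D3(BJ)/def2-SVP raises the barrier, counted from the separated molecules, by 4.9 kcal/mol, both in electronic energy in the gas phase.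

Now the heights themselves. The starting value is a barrier of 14.3 kcal/mol in electronic energy above the separated molecules at B3LYP-D3(BJ)/def2-SVP in the gas phase. The single points then yield a barrier of 14.8 kcal/mol in electronic energy above the separated molecules at M06-2X/6-31G(d)//B3LYP-D3(BJ)/def2-SVP in the gas phase. Next stands a barrier of 16.8 kcal/mol in electronic energy above the separated molecules at M06-2X/6-311+G(d,p)//B3LYP-D3(BJ)/def2-SVP in the gas phase. The third single point has a barrier of 15.2 kcal/mol in electronic energy above the separated molecules at PBE0-D3(BJ)/def2-TZVP//B3LYP-D3(BJ)/def2-SVP in the gas phase. Then comes a barrier of 22.1 kcal/mol in electronic energy above the separated molecules at ωB97X-D/def2-TZVP//B3LYP-D3(BJ)/def2-SVP in the gas phase. The list closes with a barrier of 19.2 kcal/mol in electronic energy above the separated molecules at ωB97M-V/def2-TZVP//B3LYP-D3(BJ)/def2-SVP in the gas phase.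

The product side is treated in the same sequence. The optimisation level has a reaction energy in electronic energy between the separate, relaxed molecules of the two sides at B3LYP-D3(BJ)/def2-SVP in the gas phase that comes to -14.1 kcal/mol. Then there is a reaction energy in electronic energy between the separate, relaxed molecules of the two sides at M06-2X/6-31G(d)//B3LYP-D3(BJ)/def2-SVP in the gas phase that comes to -18.9 kcal/mol. After it stands a reaction energy in electronic energy between the separate, relaxed molecules of the two sides at M06-2X/6-311+G(d,p)//B3LYP-D3(BJ)/def2-SVP in the gas phase that comes to -16.4 kcal/mol. The calculation finds a reaction energy in electronic energy between the separate, relaxed molecules of the two sides at PBE0-D3(BJ)/def2-TZVP//B3LYP-D3(BJ)/def2-SVP in the gas phase that comes to -16.7 kcal/mol. Next is a reaction energy in electronic energy between the separate, relaxed molecules of the two sides at ωB97X-D/def2-TZVP//B3LYP-D3(BJ)/def2-SVP in the gas phase that comes to -12.6 kcal/mol. The remaining entry is a reaction energy in electronic energy between the separate, relaxed molecules of the two sides at ωB97M-V/def2-TZVP//B3LYP-D3(BJ)/def2-SVP in the gas phase that comes to -15.9 kcal/mol.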